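Reactant end of the path, with the sulfoxide as drawn, and the whole step with its atom labels: `C[S@:8](=[O:4])[CH:1]1CC(C(F)F)(C(F)F)[CH2:3]1>>C[S:8][OH:4].FC(F)C1(C(F)F)C[CH:1]=[CH:3]1`. The step drawn here, read from left to right, is a sulfoxide syn elimination.

Reading the left side: a four-membered carbon ring. C1 is a ring carbon with one hydrogen, and it holds S8. S8 carries a methyl group and O4, with the sulfur-oxygen link drawn double. C3 is the ring neighbour of C1 and holds two hydrogens, one of them named H3. Going round from C1 the other way comes a methylene, then the ring carbon with the two difluoromethyl groups, and that carbon closes back onto C3. So the sulfur group and the hydrogen that has to move stand on adjacent ring carbons.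

Now the right side. The ring is still four-membered, and C1 and C3 are joined by a double bond. The other product is a small open molecule: S8 keeps its methyl group and O4, and O4 now carries the former H3. The methyl group, the methylene and the two difluoromethyl groups stay as drawn on both sides.

Bookkeeping for the drawn changes: H3-O4 forms, H3-C3 breaks, C1-S8 breaks. C3-C1 rises to a double bond, and S8-O4 drops to a single bond. In the same step, then, O4 takes H3 from C3 and S8 leaves C1.

Two conventions for these notes. What follows is electronic energy at B3LYP-D3(BJ)/def2-SVP in the gas phase, with each barrier counted from the minimum at the reactant end of the path, wherever nothing else is named. Likewise, bond orders are Wiberg bond orders in the IAO basis.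

Now the path, from the reactant side. The atoms to watch are H3, O4, C3 and S8. 2% of the way along the stretch of the path in which the bonds change, the electronic energy at B3LYP-D3(BJ)/def2-SVP in the gas phase lies 3.2 kcal/mol above the minimum at the reactant end of the path; H3-O4 measures 1.97 Å (bond order 0.05), H3-C3 measures 1.10 Å (0.89), C1-S8 measures 1.98 Å (0.77).

Where does the transition state lie? The transition state lies at 40% of the stretch of the path in which the bonds change. How high does it stand? The climb to it comes to a barrier of 24.9 kcal/mol at B3LYP-D3(BJ)/def2-SVP in the gas phase, in electronic energy, above the minimum at the reactant end of the path. Beside that stands a barrier of 37.5 kcal/mol at ωB97M-V/def2-TZVP//B3LYP-D3(BJ)/def2-SVP in the gas phase, in electronic energy, above the minimum at the reactant end of the path.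

Do H3-C3 and H3-O4 change together, or one after the other? Along the path H3-C3 and H3-O4 change together. And at the transition state itself, which of these two has come further? At the transition state, H3-C3 and H3-O4 are about equally far along. Is the transition state early, central or late? Early or late is judged here by the bond orders: on average the three forming and breaking bonds have come 54% of their way at the transition state (early under 40%, late over 60%), which makes it central; the place on the way, in per cent of the stretch, is a second measure. The path runs in one stage.

Now back to H3 and O4, and to S8 on C1. 76% of the way along the stretch of the path in which the bonds change, the electronic energy at B3LYP-D3(BJ)/def2-SVP in the gas phase lies 14.5 kcal/mol above the minimum at the reactant end of the path; H3-O4 measures 0.99 Å (bond order 0.79), H3-C3 measures 1.91 Å (0.07), C1-S8 measures 2.82 Å (0.10). From the point at 76% of that stretch the energy has 6.6 kcal/mol yet to fall to the minimum at the product end of the path. The step as a whole carries a 7.9 kcal/mol reaction energy at B3LYP-D3(BJ)/def2-SVP in the gas phase, in electronic energy, between the minima at the two ends of the path. The def2-SVP basis is too small for the bonds of oxidised sulfur. With the geometries unchanged, a better level, ωB97M-V/def2-TZVP, gives this step a reaction energy of +17.3 kcal/mol.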